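Start with what sits at the reacting atoms of this step, `O=C1NCC[CH2:7][NH:8]1>>O=C1NCC[CH-:7][NH2+:8]1`: C7 is a ring methylene carbon bearing H7 and one further hydrogen, and its neighbour N8 bears one hydrogen and is bonded to the carbonyl carbon. In this step a hydrogen-nitrogen bond forms and a carbon-hydrogen bond breaks; the steps of its class, steps that start from one molecule, taken from two public data sets and computed anew, all share this pattern of bonds between the same elements. The class takes in which changing bonds share an atom and leaves out all else in a structure; in size the members go up to 9 non-hydrogen atoms. What molecule are you looking at? The reactant is a cyclic urea, a six-membered ring of four carbons and two nitrogens. The carbonyl carbon stands between the two nitrogens, and the other nitrogen, away from the reacting atoms, also bears one hydrogen. Three methylene groups run from that nitrogen round to N8, and C7 is the one at the N8 end, with a further methylene as its other ring neighbour. Which hydrogen is in play? It is H7, and you can read its path off the labels: C7-H7 breaks, N8-H7 forms, and the two atoms that trade it are bonded to each other. What is new in the product? N8 now bears two hydrogens and a formal positive charge, while C7 bears one hydrogen and a formal negative charge, the two charges sitting on adjacent ring atoms. Electronic energies in the gas phase, barriers from the minimum at the reactant end of the path; both levels on geometries from B3LYP-D3(BJ)/def2-SVP. This step's barrier is 88.7 kcal/mol at B3LYP-D3(BJ)/def2-SVP and 87.8 kcal/mol at ωB97M-V/def2-TZVP: it moves by -0.9 kcal/mol. The 223 steps of its class computed alike show -0.8 kcal/mol in the median for that change, eight of ten between -2.2 kcal/mol and +1.9 kcal/mol: this step lies inside that span. Here the allowance outweighs the class's median move, -0.8 kcal/mol; take the barrier at B3LYP-D3(BJ)/def2-SVP of a next step computed alike and add the median of its class; the barrier at ωB97M-V/def2-TZVP should lie within 2.7 kcal/mol of that: it held in eight of ten or more of these steps. Two distances for this step: 0.9 kcal/mol between its barriers at B3LYP-D3(BJ)/def2-SVP and at ωB97M-V/def2-TZVP as they stand, 0.1 kcal/mol once the median is added (87.9 kcal/mol): the latter is within the allowance. This step belongs to the 223 steps counted.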